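How does this azide add to this nitroalkene, and how far does the barrier depend on what surrounds the molecules?

Let us begin with what the drawing itself tells us: `C=C[N:9]=[N+:2]=[N-:7].C[C:1]([N+](=O)[O-])=[CH2:8]>>C=C[N:9]1[N:2]=[N:7][CH2:8][C@@:1]1(C)[N+](=O)[O-]`. In the azide, N9 carries a vinyl group. The chain runs on through N2, which bears a formal plus charge, to N7, which bears a formal minus charge and has no substituent at all. In the alkene, C1 carries two groups, a methyl group and a nitro group, and the nitrogen of the nitro group is bonded directly to C1. C8 is a methylene end with two hydrogens and no other group.

Now compare the two sides atom by atom. N9-C1 forms, and N7-C8 forms. These new bonds tie the two ends of the three-nitrogen chain to the two carbons of the alkene, so a ring of five atoms closes in the product. N9-N2 drops to a single bond, and C1-C8 drops to a single bond. N2-N7 is drawn as a double bond on both sides. The formal charges of the azide chain are gone from the product, whereas the nitro group and the vinyl group are drawn the same on both sides. The vinyl group now hangs on ring atom N9, and its neighbour in the ring, C1, bears the methyl group and the nitro group and is a stereocentre. At the saddle point, the reacting atoms N9, N2, N7, C8 and C1 form a ring of five atoms.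

So how high is the pass through that saddle point, and what happens to it in other surroundings?

No structure was relaxed in a solvent: each number there rests on single points at the gas-phase geometries and is set against the gas phase; energies are electronic, at B3LYP-D3(BJ)/def2-SVP, the barrier counted from the complex of the two partners; 0.5 kcal/mol or less counts as about the same. For this ring closure the calculation finds a barrier of 19.4 kcal/mol in the gas phase. In the conductor-like model acetonitrile lowers the barrier by 0.1 kcal/mol and toluene leaves it unchanged to the tenth of a kcal/mol: both count as about the same as in the gas phase. N2 stands in the middle of the chain and is bonded to neither carbon in the product. In SMD acetonitrile lowers the barrier by 0.6 kcal/mol and toluene lowers it by 0.5 kcal/mol: the second counts as about the same as in the gas phase. C8 carries two hydrogens beside its two ring bonds in the product. Which of the two continuum models is used, the conductor-like one or SMD, moves the barrier by no more than 0.5 kcal/mol for either solvent. The charges are IAO charges. The labelled atoms are N9, N2 and N7 of the azide chain and C1 and C8 of the alkene; at them N9-C1 and N7-C8 form, and N9-N2 and C1-C8 drop to single bonds. The labelled atoms bear 0.26 e less charge, whatever its sign, at the transition state than at the reactant end of the path. Of every 100 steps computed alike whose labelled atoms bear over 0.10 e less charge, signs aside, at the transition state, acetonitrile in the conductor-like model lowers the barrier in 31, leaves it about the same in 36 and raises it in 33: this step is one of the 36 with about the same barrier; in SMD acetonitrile lowers this step's barrier.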